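`C=C[CH2:1][CH2:8][S@:3](C)=[O:6]`

H1-O6, H1-C1 and C8-S3 are the bonds to be made and broken in `C=C[CH2:1][CH2:8][S@:3](C)=[O:6]>>C=C[CH:1]=[CH2:8].C[S:3][OH:6]`. As drawn, from left to right, this step is a sulfoxide syn elimination.

What sits at the reacting atoms? S3 is a stereocentre as drawn, carrying a methyl group, O6 and C8. C8 is a methylene carbon between S3 and C1. C1 carries H1 and a vinyl group.

Which way does each bond go? H1 passes from C1 to O6: H1-C1 breaks and H1-O6 forms. C8-S3 breaks as well, and C1-C8 rises to a double bond.

What comes apart? Two molecules stand on the right. One is butadiene, its four carbons the vinyl group, C1 and C8. The other is methanesulfenic acid, with O6 drawn singly bonded to S3 and bearing H1.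

The barriers told here are electronic energies, all at B3LYP-D3(BJ)/def2-SVP; every structure stays as optimised in the gas phase; a solvent model changes the energy alone; as its zero a barrier has the reactant at its lowest located minimum. This step has a barrier of 22.1 kcal/mol in the gas phase and one of 23.2 kcal/mol in a conductor-like polarizable continuum model of toluene; that makes a shift of +1.1 kcal/mol. Looking at all 106 counted steps of this class, the shifts centre on a median of +1.1 kcal/mol, with eight of ten inside +0.4 kcal/mol to +1.6 kcal/mol; this step is one of the counted; it lies within that span. For a further step that belongs to this class, its barrier in the gas phase plus 1.1 kcal/mol stands for the one in the conductor-like model of toluene; the margin that goes with the estimate is 0.7 kcal/mol (so far does the span reach from its median); the margin is as wide as the shift scatters in the class and says nothing of a model's accuracy; at 0.7 kcal/mol the margin is over half of the median's 1.1 kcal/mol: the rule says which way the barrier shifts rather than how far. Put to this step, the rule gives 22.1 kcal/mol plus 1.1 kcal/mol, or 23.2 kcal/mol: to the tenth the barrier computed in the conductor-like model of toluene; without the 1.1 kcal/mol of the rule the gap is 1.1 kcal/mol. With the geometries unchanged, a better level, ωB97M-V/def2-TZVP, gives this step a gas-phase barrier of 33.6 kcal/mol.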